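`CC[N+:4](=[CH2:2])[O-:1].O=C1OC[CH:3]=[CH:6]1`

Student: I found one barrier for this cycloaddition in my notes; how high is it when the level of theory is changed?

Tutor: Begin with the ring in which the bonds change. At the saddle point the reacting atoms O1, N4, C2, C6 and C3 form a ring of five atoms, and its shape is endo. One molecule, `CC[N+:4](=[CH2:2])[O-:1]`, brings the chain O1, N4, C2, with a formal negative charge on O1 and a formal positive charge on N4. The other molecule, `O=C1OC[CH:3]=[CH:6]1`, is a lactone with a ring of five atoms as drawn, and it brings the double bond between C6 and C3. Two bonds form: C2-C6 closes at the carbon next to the carbonyl group, and O1-C3 closes at the carbon next to the ring methylene group. C2-N4 drops to a single bond, and C6-C3 drops to a single bond as well. The product `CC[N:4]1[CH2:2][C@@H:6]2C(=O)OC[C@@H:3]2[O:1]1` carries two fused rings, and the formal charges are gone.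

What is open now? How high is the saddle point above the two molecules, and how does the answer depend on the level that is asked? A convention comes before any energy: unless something else is named, an energy here is an electronic energy at B3LYP-D3(BJ)/def2-SVP in the gas phase, and a barrier is counted from the separated molecules. The saddle point and the minima on both sides were optimised at that level, and every other level is a single point on those structures.

At the geometry's own level the calculation finds a barrier in electronic energy above the separated molecules at B3LYP-D3(BJ)/def2-SVP in the gas phase that comes to 3.6 kcal/mol, and along with it a reaction energy in electronic energy between the separate, relaxed molecules of the two sides at B3LYP-D3(BJ)/def2-SVP in the gas phase that comes to -31.4 kcal/mol. Take away the dispersion term and you have a barrier in electronic energy above the separated molecules at B3LYP/def2-SVP//B3LYP-D3(BJ)/def2-SVP in the gas phase that comes to 12.3 kcal/mol. As for the term itself, at B3LYP-D3(BJ)/def2-SVP, in electronic energy, the D3(BJ) dispersion term lowers the barrier, counted from the separated molecules, by 8.7 kcal/mol.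

Next comes a pair of levels that share a second functional, one basis set after the other. For the one, set against B3LYP-D3(BJ)/def2-SVP, PBE0-D3(BJ)/def2-SVP//B3LYP-D3(BJ)/def2-SVP lowers the barrier, counted from the separated molecules, by 1.7 kcal/mol, both in electronic energy in the gas phase. For the other, set against B3LYP-D3(BJ)/def2-SVP, PBE0-D3(BJ)/def2-TZVP//B3LYP-D3(BJ)/def2-SVP raises the barrier, counted from the separated molecules, by 3.6 kcal/mol, both in electronic energy in the gas phase.

A last pair of levels, sharing a third functional, remains. The single points of the one yield a barrier in electronic energy above the separated molecules at M06-2X/6-31G(d)//B3LYP-D3(BJ)/def2-SVP in the gas phase that comes to 3.9 kcal/mol. Here set against B3LYP-D3(BJ)/def2-SVP, M06-2X/6-31G(d)//B3LYP-D3(BJ)/def2-SVP moves the barrier, counted from the separated molecules, by 0.3 kcal/mol, which counts as about the same, both in electronic energy in the gas phase. With the other basis set the computed value is a barrier in electronic energy above the separated molecules at M06-2X/def2-TZVP//B3LYP-D3(BJ)/def2-SVP in the gas phase that comes to 9.5 kcal/mol. For this level, set against B3LYP-D3(BJ)/def2-SVP, M06-2X/def2-TZVP//B3LYP-D3(BJ)/def2-SVP raises the barrier, counted from the separated molecules, by 5.8 kcal/mol, both in electronic energy in the gas phase.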